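The forecaster could see two drawn molecules, the drawn product and the list of the bonds that change. It could see no length, no charge and no energy of the calculation. The whole step is `N=[C:3](N)[NH2:8].C[C:1](C)=[NH:2]>>[H]/N=[C:3](/N)[NH:2][C:1](C)(C)[NH2:8]`.

What do the drawings alone say? Partner A is `C[C:1](C)=[NH:2]`, which bears C1 and N2, and partner B is `N=[C:3](N)[NH2:8]`, which bears C3 and N8. In the product N8 has left C3 and sits on C1, and N2 is now joined to C3. So the new bonds are C1-N8 and N2-C3, each of which forms. The old bond C3-N8 breaks. C1-N2, drawn double in the imine, drops to a single bond. The four reacting atoms C1, N2, C3 and N8 make up a ring of four atoms at the transition state, and every hydrogen stays on the atom that bore it.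

How high did the barrier look from there? The forecaster reasoned that a four-membered ring would give poor orbital overlap. It thought that the bond to be broken was a strong one and that it also belonged to the conjugated system of its molecule. The groups on the reacting atoms were expected to help only a little. The forecaster judged that C3 would accept the lone pair of N2 tolerably. It reasoned that the two methyl groups would shield C1 and that they would add to the cost of making C1 tetrahedral. It assumed that no relay for a proton was at hand, so that no wider ring could open a cheaper way. The barrier was therefore expected to be a high one.

Where did the transition state look to lie? The forecaster reasoned that the step would trade one pi bond for one sigma bond and that it should therefore give off only a little energy. The saddle point was expected near the middle of the path, with the forming and the breaking bonds stretched to like, partly formed lengths. The forecaster thought that N2-C3 would be somewhat the shorter of the two it named, since the lone pair of N2 should engage C3 readily.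

Now the geometry of the optimised saddle point, beginning with the new bond to C3. The structure has N2-C3 measuring 2.01 Å at the transition state, against N2-C3 measuring 1.41 Å at the product end of the path. The blind forecast of 1.85 Å for N2-C3 at the transition state was 0.16 Å too short.

The old bond at the same carbon comes next. It starts with C3-N8 measuring 1.41 Å at the reactant end of the path, and at the saddle point the calculation finds C3-N8 measuring 1.58 Å at the transition state. On this length, the forecast of 1.95 Å for C3-N8 was 0.37 Å too long.

The other new bond shows C1-N8 measuring 1.64 Å, and C1-N8 at the transition state, 1.64 Å, is shorter than N2-C3, 2.01 Å.

How far have the bonds come? For what follows, by bond order is meant the Wiberg bond order in the IAO basis, by charge the IAO charge, at B3LYP-D3(BJ)/def2-SVP. In these terms C1-N8 has made 73% of its change in bond order at the transition state, while N2-C3 has made 35% of its change in bond order. For the old bond, C3-N8 has made 29% of its change in bond order, and on average the three forming and breaking bonds stand at 46% of their change in bond order. As to the place of the saddle point on the path, the blind forecast that the transition state would be central holds: this is a central transition state.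

What does the climb cost? A word on convention: the level is M06-2X/def2-TZVP//B3LYP-D3(BJ)/def2-SVP in the gas phase and the energies are given in electronic energy, unless something else is named; a barrier is counted from the separated molecules. At the level of the geometry, the 25.3 kcal/mol of electronic energy to distort partner A, the 28.3 kcal/mol of electronic energy to distort partner B and the electronic interaction energy of -4.0 kcal/mol between them add up to the barrier of 49.6 kcal/mol in electronic energy above the separated molecules at B3LYP-D3(BJ)/def2-SVP in the gas phase. The refined single point on that geometry yields a barrier in electronic energy above the separated molecules at M06-2X/def2-TZVP//B3LYP-D3(BJ)/def2-SVP in the gas phase that comes to 53.0 kcal/mol. Set against this value, the blind forecast of 45.0 kcal/mol for the barrier in electronic energy above the separated molecules at M06-2X/def2-TZVP//B3LYP-D3(BJ)/def2-SVP in the gas phase was 8.0 kcal/mol too low.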